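Which bonds have to be made and which broken in `Br[c:7]1nc[cH:3][n:1][n:2]1.CC(C)(C1CC1)[C:8]#[CH:9]>>CC(C)(C1CC1)[c:8]1[cH:3]cn[c:7](Br)[cH:9]1.[N:1]#[N:2]`? C7-C9 forms, C3-C8 forms, C7-N2 breaks and N1-C3 breaks. That is two bonds made and two lost, and N1 and N2 leave the ring as dinitrogen. The carbon C7 keeps its bromine, and C8 keeps the quaternary carbon with its two methyl groups and its cyclopropyl ring. What remains is a six-membered ring with one nitrogen atom in it. The step drawn here, read from left to right, is a Diels-Alder reaction of a triazine or pyridazine with an alkyne in which dinitrogen leaves in the same kinetic step. From the saddle point the path followed at this level leads down to the aromatic ring and dinitrogen and passes the bicyclic adduct's geometry without stopping at a minimum.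

A sceptic asks what stands behind any barrier for this step. Which structures were used, how high is the saddle point on them, and how far does that number differ from one level to another? The saddle point and the minima on both sides were optimised at B3LYP-D3(BJ)/def2-SVP; each other level named below is a single point on those geometries. Every energy needs its convention: unless something else is named, an energy here is an electronic energy at B3LYP-D3(BJ)/def2-SVP in the gas phase and a barrier is counted from the separated molecules.

What does leaving the geometry's own level do to the barrier? In electronic energy in the gas phase, the change from B3LYP-D3(BJ)/def2-SVP to ωB97M-V/def2-TZVP//B3LYP-D3(BJ)/def2-SVP raises the barrier, counted from the separated molecules, by 3.3 kcal/mol. The second single-point level brings its own shift: in electronic energy in the gas phase, the change from B3LYP-D3(BJ)/def2-SVP to ωB97X-D/def2-SVP//B3LYP-D3(BJ)/def2-SVP raises the barrier, counted from the separated molecules, by 3.1 kcal/mol. A shift is only a difference, and the height of the saddle point is its own question. How high does it stand at each level? On the geometries optimised at B3LYP-D3(BJ)/def2-SVP, the saddle point's and those of the minima on both sides, the barrier in electronic energy above the separated molecules in the gas phase comes to 20.6 kcal/mol at B3LYP-D3(BJ)/def2-SVP, 23.9 kcal/mol at ωB97M-V/def2-TZVP and 23.7 kcal/mol at ωB97X-D/def2-SVP.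

The barrier leaves the other end of the path open. What lies between the two reactants and the ring with dinitrogen, counted at each level? The calculation gives a -100.5 kcal/mol reaction energy in electronic energy between the separate, relaxed molecules of the two sides at B3LYP-D3(BJ)/def2-SVP in the gas phase. Next comes a -102.1 kcal/mol reaction energy in electronic energy between the separate, relaxed molecules of the two sides at ωB97M-V/def2-TZVP//B3LYP-D3(BJ)/def2-SVP in the gas phase. Beside these stands a -102.9 kcal/mol reaction energy in electronic energy between the separate, relaxed molecules of the two sides at ωB97X-D/def2-SVP//B3LYP-D3(BJ)/def2-SVP in the gas phase.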